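The question is what barrier the step `C=[CH:4][C:8](=O)[NH:6]C(C)N>>CC(N)[N:6]=[C:8]=O.C=[CH2:4]` has, and where that barrier stands among the steps of its class.

The reactant `C=[CH:4][C:8](=O)[NH:6]C(C)N` is an amide. C8 is its carbonyl carbon: it bears the oxygen, the amide nitrogen N6 and the vinyl carbon C4. C4 carries one hydrogen and a double bond to a terminal methylene group. N6 carries the hydrogen H6 and a saturated carbon, and that carbon bears a methyl group, a primary amino group and a hydrogen. Its class: steps of two public data sets, computed anew, in which bonds between the same elements form, break and change their order in the same pattern.

The reacting atoms are C4, C8, N6 and H6. The hydrogen H6 passes from the nitrogen to the vinyl carbon: N6-H6 breaks and the new bond C4-H6 forms. C8-C4 breaks in the same step, and this parts the vinyl group from the carbonyl carbon. N6-C8 rises to a double bond. At the saddle point the reacting atoms form a ring of four atoms.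

As drawn, the carbonyl oxygen keeps its double bond to C8, and C4 keeps its double bond to the methylene group. The saturated carbon stays bonded to N6 throughout, with its methyl group, amino group and hydrogen in place, and the amino nitrogen takes part in none of the bond changes.

Two molecules result. One is the isocyanate `CC(N)[N:6]=[C:8]=O`, in which C8 bears double bonds to N6 and to the oxygen and has lost its bond to carbon. The other is ethene `C=[CH2:4]`, in which C4 now bears the former H6.

Barriers from the minimum at the reactant end of the path, in electronic energy, in the gas phase, on geometries optimised at B3LYP-D3(BJ)/def2-SVP. This step's barrier is 76.3 kcal/mol at B3LYP/def2-SVP and 76.7 kcal/mol at B3LYP-D3(BJ)/def2-SVP: it moves by +0.4 kcal/mol. Among the 175 steps of its class computed alike the median move is 0.0 kcal/mol; between -0.5 kcal/mol and +0.6 kcal/mol lie eight of ten: this step lies inside that span. The class's median move, 0.0 kcal/mol, is small: what counts on a next step of this class computed alike is the allowance: the barrier at B3LYP/def2-SVP with the median added came within 0.6 kcal/mol of the barrier at B3LYP-D3(BJ)/def2-SVP in eight of ten or more of these steps. On this step itself 76.3 kcal/mol with the median added gives 76.3 kcal/mol, 0.4 kcal/mol from the 76.7 kcal/mol at B3LYP-D3(BJ)/def2-SVP: within that allowance; taken as it is, the barrier at B3LYP/def2-SVP misses that at B3LYP-D3(BJ)/def2-SVP by 0.4 kcal/mol; this step is itself among the 175 steps counted.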